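The bonds to be made and broken carry their atom labels in `FC(F)(F)[C:5]#[N+:7][O-:2].FC(F)(F)Oc1ccc([C:8]#[N:9])cc1>>FC(F)(F)Oc1ccc(-[c:8]2[o:2][n:7][c:5](C(F)(F)F)[n:9]2)cc1`.

As drawn, from left to right, this step is a 1,3-dipolar cycloaddition of a nitrile oxide to a cyano group.

What are the two molecules? The left one is the nitrile oxide, a chain of three atoms, C5, N7 and O2, with a triple bond C5-N7, a formal plus charge on N7 and a formal minus charge on O2. The right one is a benzene ring with two groups para to each other: a cyano group, in which C8 is triple-bonded to N9, and a trifluoromethoxy group.

Which bonds are new? Two bonds form, and each joins one molecule to the other: C5-N9 links the carbon of the nitrile oxide to the cyano nitrogen, and O2-C8 links the oxygen of the nitrile oxide to the cyano carbon.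

What becomes of the two triple bonds? Neither breaks: C5-N7 drops to a double bond, and N9-C8 drops to a double bond. The formal charges on N7 and O2 are gone in the product.

What sits at the reacting atoms? C5 bears the trifluoromethyl group, and C8 bears the benzene ring.

What does the product contain? A five-membered ring runs from O2 through N7, C5, N9 and C8 and back to O2, with one oxygen, two nitrogens and two carbons.

Barriers are heights above the separated molecules; a solvent model enters by single points alone, on the geometries optimised in the gas phase; the barriers told here are electronic energies, all at B3LYP-D3(BJ)/def2-SVP. From the gas phase to a conductor-like polarizable continuum model of acetonitrile this step's barrier goes from 9.5 kcal/mol to 13.2 kcal/mol; that makes a shift of +3.7 kcal/mol. In the class as counted, 66 steps, the shifts centre on a median of +3.7 kcal/mol, with eight of ten inside +2.7 kcal/mol to +5.1 kcal/mol; this step is one of the counted; it lies within that span. If a further step of this class is in question, the barrier in the conductor-like model of acetonitrile is estimated as the one in the gas phase plus 3.7 kcal/mol; that estimate has a margin of 1.4 kcal/mol, the farthest that the span runs from its median; no error of a continuum model is in that margin, only the spread of the shift. Put to this step, the rule gives 9.5 kcal/mol plus 3.7 kcal/mol, or 13.2 kcal/mol: to the tenth the barrier computed in the conductor-like model of acetonitrile; without the 3.7 kcal/mol of the rule the gap is 3.7 kcal/mol.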